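Read the groups off the drawing of `CC(C)(C)/[N:5]=[CH:4]/[CH:8]=[CH:2]\[O:6][C:3](C)=O>>CC(C)(C)[N:5]([C:3](C)=O)/[CH:4]=[CH:8]\[CH:2]=[O:6]`: a tert-butyl group sits on N5, and an acetyl group sits on O6 by its carbonyl carbon C3. The step drawn here, read from left to right, is a 1,5-shift of an acyl group from oxygen to nitrogen. What links N5 to O6? You find an open chain of three carbons, C4, C8 and C2, each carrying one hydrogen. N5 is double-bonded to C4, C4 is singly bonded to C8, C8 is double-bonded to C2, and C2 is singly bonded to O6. C3 carries a methyl group and its own carbonyl oxygen. Which bonds change? N5-C3 forms and O6-C3 breaks. Along the chain, C4-C8 rises to a double bond and C2-O6 rises to a double bond, while N5-C4 drops to a single bond and C8-C2 drops to a single bond. And what is new in the product? N5 is now an amide nitrogen bearing the acetyl and tert-butyl groups, and O6 is the oxygen of an aldehyde at C2. Gas phase, electronic energies, barriers from the reactant at its lowest located minimum; the geometries come from B3LYP-D3(BJ)/def2-SVP. The barrier of this step: 19.4 kcal/mol at B3LYP/def2-SVP; 13.7 kcal/mol at B3LYP-D3(BJ)/def2-SVP; the move, -5.7 kcal/mol. Eight of ten of the 146 steps of its class computed alike show a move between -4.8 kcal/mol and -0.8 kcal/mol, with a median of -3.3 kcal/mol: this step lies under the lower end of that span. For a next step computed alike expect the barrier at B3LYP-D3(BJ)/def2-SVP within 2.5 kcal/mol of its barrier at B3LYP/def2-SVP plus the class's median: eight of ten or more of the counted steps lay inside. With nothing added this step's barriers at B3LYP/def2-SVP and at B3LYP-D3(BJ)/def2-SVP lie 5.7 kcal/mol apart; adding the median gives 16.1 kcal/mol and leaves 2.4 kcal/mol: within the allowance; the allowance is the greater distance from the median to an end of the span, so a step past the end nearer the median may still lie within it. This step is itself among the 146 steps counted.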